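Which bonds change when this ketene meets this alkyne, and how high is the barrier?

Start with the groups on and next to the reacting atoms, which the drawing gives directly: `FC(F)(F)[C:10]([CH:8]=[C:6]=[O:7])=[O:2].C[C:3]#[CH:1]>>C[c:3]1[c:6](=[O:7])[cH:8][c:10](C(F)(F)F)[o:2][cH:1]1`. As drawn, from left to right, this step is a [4+2] cycloaddition of an alpha-oxoketene with an alkyne to a 4H-pyran-4-one.

The first molecule, `FC(F)(F)[C:10]([CH:8]=[C:6]=[O:7])=[O:2]`, has a trifluoromethyl group on the ketone carbon C10, whose oxygen is O2. C10 is bonded to C8, a carbon that carries one hydrogen. C8 is doubly bonded to the ketene carbon C6, and C6 is doubly bonded to O7. The reacting stretch of this molecule runs O2, C10, C8, C6: four atoms, with a double bond at each end. The second molecule, `C[C:3]#[CH:1]`, is a terminal alkyne: C1 bears a hydrogen, C3 bears a methyl group, and a triple bond joins them.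

Two bonds form, and each joins an end of the four-atom stretch to an end of the alkyne. O2 meets the hydrogen-bearing carbon in the new bond O2-C1, and the ketene carbon meets the methyl-bearing carbon in the new bond C6-C3. Within the ketene molecule, O2-C10 drops to a single bond, C8-C6 drops to a single bond, and C10-C8 rises to a double bond. In the alkyne, C1-C3 drops to a double bond. Nothing breaks, and no atom leaves either molecule.

The product, `C[c:3]1[c:6](=[O:7])[cH:8][c:10](C(F)(F)F)[o:2][cH:1]1`, holds one new six-membered ring of O2, C1, C3, C6, C8 and C10, with O7 as the ketone oxygen on C6.

B3LYP-D3(BJ)/def2-SVP, gas phase, for energies, geometries and harmonic frequencies alike; in this class two molecules meet at the saddle point, and both barriers count from the separated molecules. Added here is the change in zero-point energy, the energy that a molecule's vibrations keep even at absolute zero. A correction of +1.4 kcal/mol leads from 14.6 kcal/mol in electronic energy to 16.0 kcal/mol with zero-point energy. 239 reactions of the class are counted: their median correction is +1.0 kcal/mol, and four of five run from +0.7 kcal/mol to +1.3 kcal/mol. What to try on a further reaction of the class: add 1.0 kcal/mol, allow a margin of 0.3 kcal/mol; at least four cases in five stayed inside that. 14.6 kcal/mol plus 1.0 kcal/mol makes 15.6 kcal/mol; computed: 16.0 kcal/mol; the gap, 0.4 kcal/mol, lies outside the margin.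

How often such an estimate holds was counted on some computed cases of the class; for further cases it may hold less often.

B3LYP-D3(BJ)/def2-SVP puts this step's electronic barrier too low: on the same geometries ωB97M-V/def2-TZVP gives 22.8 kcal/mol.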